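The forecaster could see the structures and which bonds change, and it could see no energy and no length. The reaction as drawn:

`C(=O)(C)C[C@H](C1/C=C\C=C/C(=C\C=1)[C@:10]([O-:6])([NH2+:1]CCC)OCC(F)(F)F)c1c(O)c2c(cccc2)oc1=O.c1[nH:8][c:4](=[O:2])ccc1>>C(C[C@@H](c1c(O)c2c(oc1=O)cccc2)C1/C=C\C=C/C(=C\C=1)[C@:10](OCC(F)(F)F)([OH:6])[NH:1]CCC)(=O)C.c1ccc[n:8][c:4]1[OH:2]`

What do the drawings themselves say? The substrate, `C1=C\C([C@:10]([O-:6])([NH2+:1]CCC)OCC(F)(F)F)=C/C=C([C@H](c2c(=O)oc3c(c2O)cccc3)CC(C)=O)\C=C/1`, has a positive charge on N1 and a negative charge on O6, and both atoms are bonded to C10. N1 carries H1. The pyridone, `c1c[nH:8][c:4](=[O:2])cc1`, carries H8 on N8 and has O2 on C4. On the right stand `C1(/C=C\C=C/C([C@:10](OCC(F)(F)F)([OH:6])[NH:1]CCC)=C\C=1)[C@@H](CC(C)=O)c1c(=O)oc2ccccc2c1O`, where O6 carries the former H8 and N1 is uncharged, and `[OH:2][c:4]1[n:8]cccc1`, where O2 carries the former H1. The bonds O6-H8 and H1-O2 form, and the bonds N1-H1 and N8-H8 break.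

The step is a proton relay through 2-pyridone which converts a zwitterionic tetrahedral adduct into the neutral one.

What barrier might such a step have? The forecaster reasoned that the charge-separated substrate would be poorly stabilised in the gas phase. It concluded that neutralising it should be strongly downhill and should keep the barrier down. It expected that moving two protons and reorganising the ring tautomer would still impose a cost.

How might the two protons share the work? The forecaster reasoned that the carbonyl oxygen of a neutral pyridone would be a weak base. It thought that H1 could move only once H8 had substantially left N8. In the forecaster's view N8-H8 would be clearly stretched at the transition state. H1 should stay closer to N1, with H1-O2 a fairly long contact.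

Now the energies.

Both geometries and energies rest on a neural network potential, OrbMol v2.

The scale is gas-phase electronic energy, from the reactant-side minimum; at the start of the path the molecules lie together as one complex.

The two sides of the step differ by a -3.1 kcal/mol reaction energy from start to end of the path, where the products lie together as one complex. Between them stands a 5.2 kcal/mol barrier. The start is one located arrangement of the partners, in one conformer, which need not be the lowest.

The blind forecast of 3.0 kcal/mol for the barrier came out 2.2 kcal/mol too low.

What of the proton on N8? The calculation finds N8-H8 at 1.05 Å at the path's start, and the saddle point has an N8-H8 length of 1.35 Å at the transition state.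

The guess of 1.22 Å for N8-H8 came out 0.13 Å too short.

Where does that proton stand relative to O6? The product has O6-H8 measuring 0.99 Å at the path's product end, and the saddle point has O6-H8 at 1.15 Å in the transition structure.

And the proton on N1? The reactant has N1-H1 measuring 1.05 Å at the reactant end of the path, and the optimised saddle point shows N1-H1 measuring 1.12 Å at the saddle point. N8-H8 at the transition state, 1.35 Å, is longer than N1-H1, 1.12 Å.

How much bond does each proton have at the saddle point? Bond orders are Wiberg values, from GFN2-xTB. Around H8 the transition state shows O6-H8 with a bond order of 0.50 at the saddle point and N8-H8 with a bond order of 0.36. Around H1 it shows N1-H1 with a bond order of 0.65 and H1-O2 with a bond order of 0.23. Away from the protons it shows C10-O6 with a bond order of 1.11 and O2-C4 with a bond order of 1.38.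

One distance remains, the one between H1 and the pyridone oxygen. The product has H1-O2 of length 1.00 Å at the path's product end, and the transition state has an H1-O2 length of 1.43 Å in the transition state.

The guess of 1.45 Å for H1-O2 came out 0.02 Å too long. The potential stands in for ωB97M-V in def2-TZVPD. To agree with DFT on similar steps, the energy of the saddle point was lowered by three tenths of a kcal/mol. Electronic energies hold no zero-point energy, while a hydrogen moves in this step.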